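Read the two reactants as drawn: `C[N:1](C)[C:7](=[O:4])[CH2:2][C:6]#N` for the methyl member and `C[NH:1][C:7](=[O:4])[CH2:2][C:6]#N` for the hydrogen member. Each is a cyanoacetamide. The amide nitrogen N1 is bonded to the carbonyl carbon C7, C7 carries O4 and the methylene carbon C2, and C2 carries the cyano carbon C6. The labelled equation for the methyl member is `C[N:1](C)[C:7](=[O:4])[CH2:2][C:6]#N>>[O:4]=[C:7]=[CH2:2].C[N:1](C)[C:6]#N`. Between reactant and products N1-C6 forms, C2-C6 breaks and N1-C7 breaks. What remains of C2, C7 and O4 is ketene, `C=C=O`, and N1 sits in a cyanamide, `CN(C)C#N` or `CNC#N`. At the saddle point the reacting atoms form a ring of four atoms.

The one change sits directly on N1, an atom that gains one bond and gives up another. One methyl group on N1 is common to both members. The second group on that nitrogen is a methyl group in one case and a hydrogen in the other.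

What would one make of this from the structures alone? The forecaster pictured N1 as partly bonded to two carbons in the ring, and it thought that the nitrogen would carry some positive character there. The forecaster reasoned that a second methyl group should make the lone pair a stronger nucleophile and should steady that positive character. It also expected the product cyanamide to benefit from the extra methyl group. Against this, the forecaster argued that the tertiary amide would be the more firmly conjugated reactant and that the added group would sit tightly in a small ring. On balance the forecaster expected the methyl member to have the lower barrier, by a narrow margin.

Before any energy, the convention: unless something else is named, an energy here is an electronic energy at B3LYP-D3/TZVP in the gas phase, and a barrier is counted from the reactant as the data set optimised it on its own. The energies are the RGD1 data set's own, at B3LYP-D3/TZVP; the set assigned each saddle point to its reaction with a trained classifier and reports no path followed from any of them at a DFT level; bond orders and charges are ours, at B3LYP-D3(BJ)/def2-SVP on the data set's geometries. On which member comes in beneath the other: the blind forecast that the methyl member would have the lower barrier holds: the barrier in electronic energy at B3LYP-D3/TZVP in the gas phase (above the reactant as the data set optimised it on its own) for the hydrogen member, 86.8 kcal/mol, is higher than that for the methyl member, 79.5 kcal/mol. As for the size of the gap, the blind forecast of 2.0 kcal/mol for the gap by which the methyl member would lie below the other, both barriers taken in electronic energy at B3LYP-D3/TZVP in the gas phase (above the reactant as the data set optimised it on its own), came out 5.3 kcal/mol too small. Set side by side, the barrier in electronic energy at B3LYP-D3/TZVP in the gas phase (above the reactant as the data set optimised it on its own) of the methyl member lies 7.3 kcal/mol below that of the hydrogen member.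

Now the two saddle points, for which bond orders are Wiberg bond orders in the IAO basis and charges are IAO charges, at B3LYP-D3(BJ)/def2-SVP on the data set's geometries. Across the three bonds that form or break and the carbons of the ring, the two members are about the same in the share of its change in bond order that N1-C6 has made, the share of its change in bond order that C2-C6 has made, the share of its change in bond order that N1-C7 has made, the charge on C6, the charge on C2 and the charge on C7, all at the transition state. In terms of position, the transition state is central in both members. The atom that bears the change is N1, and there the charge on N1 at the transition state of the methyl member, -0.05 e, is more positive than that at the transition state of the hydrogen member, -0.20 e. For the products, the reaction energy in electronic energy at B3LYP-D3/TZVP in the gas phase (between the molecules of the two sides, each as the data set optimised it on its own) for the hydrogen member, 43.5 kcal/mol, is higher than that for the methyl member, 39.4 kcal/mol.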